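`Br[c:3]1[cH:1][cH:9]o[cH:6]1.FC[CH:7]=[O:5]>>FC[C@H:7]1[C@@H:6]2O[C@@H:9]([CH:1]=[C:3]2Br)[O:5]1`

`CO[c:3]1[cH:1][cH:9]o[cH:6]1.FC[CH:7]=[O:5]>>CO[C:3]1=[CH:1][C@@H:9]2O[C@H:6]1[C@H:7](CF)[O:5]2`

The pair shown is made of two reactions of a single class: each time, from left to right as drawn, a hetero-Diels-Alder reaction of a diene with a heterodienophile.

The bromo member and the methoxy member differ in one group on C3: a bromine atom in the bromo member, and a methoxy group, attached through its oxygen, in the methoxy member. The left-hand side of each reaction holds two molecules: a furan ring carrying that group on C3, and fluoroacetaldehyde, whose aldehyde carbon is C7 and whose carbonyl oxygen is O5. In the furan ring, C6 and C9 are the two carbons bonded to the ring oxygen; C3 is bonded to C6 and C1, and C1 to C9. The right-hand side of each reaction holds one bicyclic molecule. Two new bonds form, C6-C7 and C9-O5, and they close a ring of six atoms: C6, C7, O5, C9, C1 and C3. The furan oxygen bridges C6 and C9 in this molecule. No bond is gone outright. C7-O5, C6-C3 and C1-C9 each drop to a single bond, and C3-C1 rises to a double bond. On both sides the changed group sits on C3, an atom at the end of two bonds that change order. The neighbour of C3 on one side is C6, an end of the new bond C6-C7; on the other side, C1 lies between C3 and C9, an end of the new bond C9-O5.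

The structures of reactants and products were optimised once, at B3LYP-D3(BJ)/def2-SVP, and both levels use them; either member's reaction energy is a difference between the separate, relaxed molecules of the two sides: right-hand side less left-hand side; what is compared throughout is the electronic reaction energy in the gas phase; which member has the lower, that is the more negative, reaction energy is said only for differences above 1.0 kcal/mol.

The reaction energies at B3LYP/def2-SVP are 7.3 kcal/mol (the bromo member) and 3.3 kcal/mol (the methoxy member); the two differ by 4.0 kcal/mol, with the methoxy member the lower.

At B3LYP-D3(BJ)/def2-SVP, 0.4 kcal/mol is computed as the reaction energy of the bromo member, -3.1 kcal/mol as that of the methoxy member; the difference comes to 3.5 kcal/mol, and the lower value belongs to the methoxy member.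

On paper, the methoxy member's reaction forwards and the bromo member's backwards add up to an exchange, whose energy is the methoxy member's reaction energy less the bromo member's.

On going from B3LYP/def2-SVP to B3LYP-D3(BJ)/def2-SVP the reaction energy of the bromo member shifts by -6.9 kcal/mol, the one of the methoxy member by -6.4 kcal/mol; the difference reads -4.0 kcal/mol at B3LYP/def2-SVP and -3.5 kcal/mol at B3LYP-D3(BJ)/def2-SVP and so changes by 0.5 kcal/mol.

For 1,499 counted pairs from 1,358 reactions of the class, signs aside, the median is 6.8 kcal/mol for a reaction energy's shift and 0.4 kcal/mol for a difference's change, and 1.3 kcal/mol bounds the change in eight pairs out of ten; for the 1,148 pairs that can be ranked at B3LYP/def2-SVP, the ranking at B3LYP-D3(BJ)/def2-SVP is the same in 1,013, reversed in 6 and too close to call in 129; the pairs counted for the class include this pair.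

For a pair of the class that was not counted, the difference at B3LYP/def2-SVP serves as the estimate at B3LYP-D3(BJ)/def2-SVP, to within 1.3 kcal/mol eight times out of ten; in 1,013 of the 1,148 ranked pairs the lower member stays the same; single reaction energies are shifted at least twice as much, 6.8 kcal/mol against 0.4 kcal/mol in the median; agreement between the two settings is counted; the accuracy of either level is a separate matter.

The rule, applied to this pair, misses by 0.5 kcal/mol, within the 1.3 kcal/mol allowed; at B3LYP/def2-SVP as at B3LYP-D3(BJ)/def2-SVP, the lower reaction energy belongs to the methoxy member.

How often such an estimate holds was counted on some computed cases of the class; for further cases it may hold less often.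

On the same geometries ωB97M-V/def2-TZVP gives reaction energies of -2.7 kcal/mol for the bromo member and -6.9 kcal/mol for the methoxy member. Whether the step for the bromo member is uphill or downhill therefore depends on the level.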